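`C[Si](C)(C)O[C@@H:7]([CH2:5][CH:8]=[CH2:1])[CH:4]=[CH2:3]>>C[Si](C)(C)O/[CH:7]=[CH:4]\[CH2:3][CH2:1][CH:8]=[CH2:5]`

`CC(C)[C@@H:7]([CH2:5][CH:8]=[CH2:1])[CH:4]=[CH2:3]>>CC(C)/[CH:7]=[CH:4]\[CH2:3][CH2:1][CH:8]=[CH2:5]`

The two reactions shown share their class: either one, taken from left to right as drawn, is a Cope rearrangement.

Both reactions share one six-carbon frame and one set of bond changes. On each left-hand side stands an open chain of these carbons in the order C3, C4, C7, C5, C8, C1, with a double bond at each end. On each right-hand side the frame is again an open chain with a double bond at each end, now in the order C7, C4, C3, C1, C8, C5. Between the two sides, C1-C3 forms as a new bond and C5-C7 breaks. C8-C5 rises to a double bond, and so does C7-C4; C1-C8 drops to a single bond, and so does C4-C3. The one group changed sits on C7. In the trimethylsiloxy member it is a trimethylsiloxy group, bound to C7 through its oxygen; in the isopropyl member it is an isopropyl group, bound to C7 through its central carbon. On both sides, then, the group stands directly on an atom whose bonds change. On the left C7 is a stereocentre bearing the group, one hydrogen, C4 and C5; on the right it bears the group, one hydrogen and the double bond to C4, with the group and C3 on the same side of that double bond.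

Either member's reaction energy is a difference between the reactant and the product, each at its lowest located minimum: right-hand side less left-hand side; two reaction energies within 1.0 kcal/mol of each other are too close to call; otherwise the more negative one is named as the lower; the same structures, those optimised in the gas phase, are used in both media; the reaction energies compared are electronic ones, from the single level B3LYP-D3(BJ)/def2-SVP. For the reaction energy in the gas phase the calculation returns -3.6 kcal/mol for the trimethylsiloxy member and -2.3 kcal/mol for the isopropyl member: the trimethylsiloxy member is lower in reaction energy by 1.3 kcal/mol. The reaction energies in a conductor-like polarizable continuum model of acetonitrile are -3.3 kcal/mol (the trimethylsiloxy member) and -2.4 kcal/mol (the isopropyl member); with a difference of 0.9 kcal/mol no lower member is named. The isopropyl member's reaction energy less the trimethylsiloxy member's equals the energy of an exchange on paper, in which the isopropyl member's reaction runs forwards and the trimethylsiloxy member's backwards. The shifts from the gas phase to the conductor-like model of acetonitrile are +0.3 kcal/mol (the trimethylsiloxy member) and -0.1 kcal/mol (the isopropyl member); the difference was +1.3 kcal/mol and becomes +0.9 kcal/mol: a change of 0.4 kcal/mol. In this class, where 218 pairs of 172 reactions are counted, one reaction energy shifts by 0.3 kcal/mol and a pair's difference by 0.3 kcal/mol (median sizes); in eight pairs out of ten the difference changes by 0.7 kcal/mol at most; 157 pairs can be ranked in the gas phase, and in the conductor-like model of acetonitrile the ranking is unchanged in 147, reversed in none and lost, as too close, in 10; that count includes this pair. For a pair of the class that was not counted, carry the difference in the gas phase over unchanged; eight times out of ten the difference in the conductor-like model of acetonitrile lies within 0.7 kcal/mol of that; in 147 of the 157 ranked pairs the lower member stays the same; for a single reaction energy the median shift, 0.3 kcal/mol, is not above the 0.3 kcal/mol by which a difference changes; the counts compare one setting with the other and give no verdict on the continuum model. This pair: a change of 0.4 kcal/mol in the difference, within the 0.7 kcal/mol that covers eight pairs in ten; and a ranking is possible in the gas phase (the trimethylsiloxy member lower) but not in the conductor-like model of acetonitrile.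

How often such an estimate holds was counted on some computed cases of the class; for further cases it may hold less often.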